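`CC(=O)[N-:3]/[N+:2](C)=[N:4]/C(F)F.Br[C:7]#[CH:9]`

Five atoms make up the ring in which the bonds change: N3, N2 and N4 from the one molecule, C7 and C9 from the other. The reaction as drawn is `CC(=O)[N-:3]/[N+:2](C)=[N:4]/C(F)F.Br[C:7]#[CH:9]>>CC(=O)[N:3]1[N:2](C)[N:4](C(F)F)[CH:9]=[C:7]1Br`. The step drawn here, read from left to right, is a 1,3-dipolar cycloaddition of an azimine to an alkyne.

In the left-hand molecule N3 bears an acetyl group and the formal negative charge. N2, the middle nitrogen, bears a methyl group and the formal positive charge, and a double bond joins it to N4. N4 bears the difluoromethyl group. In the other molecule C7 carries the bromine and C9 the hydrogen, and a triple bond joins the two carbons. Two bonds form: N4-C9 and N3-C7. C7 is joined to N3 in the new ring, so the bromine stands on the ring carbon next to N3. N4-N2 drops to a single bond in the drawing, C9-C7 is drawn double on the right, and N3-N2 is drawn single on both sides. The product as drawn is a five-membered ring of three nitrogens and two carbons, with no formal charges left.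

The path needs a footing. What follows is electronic energy at B3LYP-D3(BJ)/def2-SVP in the gas phase wherever nothing else is named, with each barrier counted from the complex of the two partners. The bond orders are of Wiberg's kind, in the IAO basis. The atoms to watch are the pairs that end up bonded, N4 with C9 and N3 with C7. 2% into the stretch of the path in which the bonds change, the electronic energy at B3LYP-D3(BJ)/def2-SVP in the gas phase stands at 8.5 kcal/mol above the complex of the two partners; N4-C9 is 2.52 Å long (bond order 0.07), N3-C7 is 2.78 Å long (0.05).

Where on this path does the transition state lie? The transition state comes at 40% of the stretch of the path in which the bonds change.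

How high does it stand? The calculation finds a barrier of 15.6 kcal/mol in electronic energy above the complex of the two partners at B3LYP-D3(BJ)/def2-SVP in the gas phase. A second functional with its own basis set gives a barrier of 20.5 kcal/mol in electronic energy above the complex of the two partners at ωB97M-V/def2-TZVP//B3LYP-D3(BJ)/def2-SVP in the gas phase.

How far have the forming bonds N4-C9 and N3-C7 come at that transition state? The two forming bonds have made 28% of their change in bond order at the transition state, on average: by that measure (under 40% early, over 60% late) it is early; where it lies on the way, in per cent of the stretch, is another measure. The path runs in one stage.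

How long are N4-C9 and N3-C7 on the far side of the transition state? 96% into the stretch of the path in which the bonds change, the electronic energy at B3LYP-D3(BJ)/def2-SVP in the gas phase stands at 29.7 kcal/mol below the complex of the two partners; N4-C9 is 1.45 Å long (bond order 1.05), N3-C7 is 1.67 Å long (0.87). At 96% of that stretch the path is not yet at its end: the energy there lies 30.5 kcal/mol above the minimum at the product end of the path. For the whole step the calculation finds a -60.2 kcal/mol reaction energy in electronic energy between the minima at the two ends of the path at B3LYP-D3(BJ)/def2-SVP in the gas phase.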